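Start with what is drawn. The reactant `O=[C:8](C[C@@H]1O[CH2:5]1)[NH2:1]` is a primary amide: the carbonyl carbon C8 carries the amino nitrogen N1 on one side and a methylene group on the other. That methylene leads to a three-membered ring made of one oxygen and two carbons. The ring carbon away from the chain is C5, and H5 is one of its hydrogens. In the products, `O=[C:8]1C[C@@H]2O[C@@H:5]21` and `[NH3:1]`, C8 is tied to C5, so a four-membered ketone ring now shares an edge with the oxygen ring, and N1 has gone off as ammonia with the former H5 on it. Four bonds are involved. C8-C5 forms and N1-H5 forms, while C5-H5 breaks and N1-C8 breaks. The reacting atoms form a ring of four atoms at the transition state.

What would one expect from the drawing alone? The forecaster reasoned that C8 and C5 are both electron-poor carbons, so that nothing would push them toward each other. It thought that H5 sits on an unactivated saturated carbon and would have to go to a nitrogen made poorly basic by the neighbouring carbonyl. The forecaster judged the bicyclic product to be much harder to hold than the open amide, so the transition state should look like the product and lie late. On the sequence, the forecaster pictured N1 starting to leave C8, and it expected C8-C5 to close ahead of the hydrogen shift to N1. The path should therefore run in two recognisable stages through one transition state. With four bonds reorganising in a tight four-centre arrangement, the barrier was expected to be very large.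

Now to the computed path, walked from the amide end. Two conventions come in here: what follows is electronic energy at B3LYP-D3(BJ)/def2-SVP in the gas phase wherever nothing else is named, with each barrier counted from the minimum at the reactant end of the path, and the bond orders are of Wiberg's kind, in the IAO basis.

The place to look is the top of the energy profile, and there the question is where H5 stands between C5 and N1 and what the two bonds at C8 are doing. The transition state lies at 20% of the stretch of the path in which the bonds change. In the optimised path, at 20% of the stretch of the path in which the bonds change the electronic energy at B3LYP-D3(BJ)/def2-SVP in the gas phase is 85.0 kcal/mol above the minimum at the reactant end of the path, with C8-C5 at 2.56 Å (bond order 0.15), N1-H5 at 1.08 Å (0.70), C5-H5 at 1.83 Å (0.11), N1-C8 at 1.54 Å (0.81).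

The height of that point is what a chemist wants next. The climb comes out as a barrier of 85.0 kcal/mol in electronic energy above the minimum at the reactant end of the path at B3LYP-D3(BJ)/def2-SVP in the gas phase. A single-point check on the same geometry yields a barrier of 84.1 kcal/mol in electronic energy above the minimum at the reactant end of the path at ωB97M-V/def2-TZVP//B3LYP-D3(BJ)/def2-SVP in the gas phase. As for the number: the blind forecast of 85.0 kcal/mol for the barrier in electronic energy above the minimum at the reactant end of the path at B3LYP-D3(BJ)/def2-SVP in the gas phase came out exactly right, which counts as a hit.

Where on the way from amide to bicycle does this saddle point belong? The blind forecast that the transition state would be late does not hold: judged by how far the bond changes have come, the transition state is central.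

Which bonds go when? For the hydrogen, C5-H5 reaches half of its change at 12% of the stretch of the path in which the bonds change, and N1-H5 reaches half of its change at 13% of that stretch. For the carbon skeleton, C8-C5 reaches half of its change at 53% of that stretch, and N1-C8 reaches half of its change at 66% of that stretch. Concerning the sequence, the blind forecast that C8-C5 would change before N1-H5 along the path does not hold: along the path N1-H5 changes before C8-C5.

Past the top, the thing to watch is the pair of bonds at C8, the one to C5 and the one to N1, with H5 already to be checked against N1. Close to the product end, at 99% of the stretch of the path in which the bonds change the electronic energy at B3LYP-D3(BJ)/def2-SVP in the gas phase is 51.7 kcal/mol above the minimum at the reactant end of the path, with C8-C5 at 1.56 Å (bond order 0.91), N1-H5 at 1.03 Å (0.91), C5-H5 at 2.82 Å (0.00), N1-C8 at 2.14 Å (0.22).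

That leaves the overall form of the path. The blind forecast that the path would run in two stages holds: the path runs in two stages through a single transition state, with no minimum between them.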